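Notes to self on this step. What the forecaster could see: the structures, the bonds that change, the level, the medium and the questions put to it. What it could not see: any number of the calculation, so no energy, no length, no bond order and no charge. The reaction as drawn, with the reacting atoms labelled: `CS[C:8]([O:2][CH2:3][C:4](C(C)(C)C)=[CH2:7])=[S:5]>>CS[C:8](=[O:2])[S:5][CH2:7][C:4](C(C)(C)C)=[CH2:3]`.

The step drawn here, read from left to right, is a concerted [3,3] rearrangement of an O-allylic thiono compound to the S-allylic thiolo compound.

Reading the left side: C8 carries the methylthio group, a double bond to S5 and a single bond to O2. O2 is joined to C3, a methylene carbon, and C3 is joined to C4. C4 bears the tert-butyl group and a double bond to the methylene end C7. Reading the right side: C8 has its double bond to O2 and its single bond to S5, S5 is joined to C7, and the alkene double bond stands between C4 and C3. The tert-butyl group stays on C4 and the methylthio group stays on C8.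

So the drawing demands this: S5-C7 forms and O2-C3 breaks. C8-O2 rises to a double bond and S5-C8 drops to a single bond. C3-C4 rises to a double bond and C4-C7 drops to a single bond. S5, C8, O2, C3, C4 and C7 make up the ring at the transition state, a ring of six atoms, and its shape is a boat: the six lie roughly as in the boat form of cyclohexane, not as in its chair form.

Now the forecast. The forecaster argued that a carbon-oxygen double bond and a carbon-sulfur single bond replace a carbon-sulfur double bond and a carbon-oxygen single bond. It concluded that the step should run clearly downhill. A downhill step of this kind should have an early transition state that looks like the reactant. It expected O2-C3 to be only modestly stretched at that point. It expected S5-C7 to be still long. The forecaster reasoned that sulfur is large and forms long bonds, and that the new bond could begin at a long distance. For the barrier, the forecaster pictured the boat with C4 and C8 eclipsed over one another. It expected the tert-butyl group on C4 to sit near the methylthio group on C8, and it thought this would add to the barrier. The forecaster judged that neither group would change the early character of the transition state.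

The energies next. Energies are given in electronic energy at ωB97M-V/def2-TZVP//B3LYP-D3(BJ)/def2-SVP in the gas phase, unless something else is named, and a barrier is counted from the minimum at the reactant end of the path. In the calculation, keeping the structures of the saddle point and of the minima on both sides as B3LYP-D3(BJ)/def2-SVP gave them, the barrier in electronic energy above the minimum at the reactant end of the path in the gas phase is 24.9 kcal/mol at B3LYP-D3(BJ)/def2-SVP, 28.0 kcal/mol at PBE0-D3(BJ)/def2-SVP, 27.2 kcal/mol at PBE0-D3(BJ)/def2-TZVP, 29.0 kcal/mol at ωB97X-D/6-311+G(d,p) and 30.5 kcal/mol at ωB97M-V/def2-TZVP. The blind forecast of 32.0 kcal/mol for the barrier in electronic energy above the minimum at the reactant end of the path at ωB97M-V/def2-TZVP//B3LYP-D3(BJ)/def2-SVP in the gas phase lies 1.5 kcal/mol over the calculated value and counts as a hit.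

The overall balance of the step comes out as a reaction energy of -11.1 kcal/mol in electronic energy between the minima at the two ends of the path at ωB97M-V/def2-TZVP//B3LYP-D3(BJ)/def2-SVP in the gas phase.

Continuum models come next. Going from the gas phase to the SMD (solvation model based on density) continuum model of toluene at B3LYP-D3(BJ)/def2-SVP, in electronic energy, lowers the barrier, counted from the reactant at its lowest located minimum, by 1.2 kcal/mol. Going from the gas phase to the SMD (solvation model based on density) continuum model of acetonitrile at B3LYP-D3(BJ)/def2-SVP, in electronic energy, lowers the barrier, counted from the reactant at its lowest located minimum, by 2.2 kcal/mol.

Now the geometry, starting with the bond that breaks. The optimised structures have an O2-C3 distance of 1.45 Å at the reactant end of the path and an O2-C3 distance of 1.94 Å at the transition state. The forecast of 1.95 Å for O2-C3 is 0.01 Å longer than the calculated value and counts as a hit.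

On to the bond that forms, seen from the product side: the computed structures have an S5-C7 distance of 1.85 Å at the product end of the path, against an S5-C7 distance of 2.61 Å at the transition state. The forecast of 2.55 Å for S5-C7 is 0.06 Å shorter than the calculated value and counts as a hit.

Bond orders and charges come in here. Charges are IAO charges and bond orders are Wiberg bond orders in the IAO basis, at B3LYP-D3(BJ)/def2-SVP. For the two bonds drawn as forming and breaking, the calculation shows O2-C3 with a bond order of 0.40 at the transition state and S5-C7 with a bond order of 0.28. Around C8 the structure has C8-O2 with a bond order of 1.45 and S5-C8 with a bond order of 1.38. In the three-carbon part it has C3-C4 with a bond order of 1.33 and C4-C7 with a bond order of 1.53.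

For the charges, O2 carries a charge of -0.30 e on O2 at the reactant end of the path and then a charge of -0.39 e on O2 at the transition state. C7 carries a charge of -0.28 e on C7 at the reactant end of the path and then a charge of -0.18 e on C7 at the transition state.

How does the path run? The path runs in one stage, and along the path O2-C3 changes before S5-C7. In terms of progress, O2-C3 has covered 54% of the way to its product bond order at the transition state, while S5-C7 has covered 29% of the way to its product bond order. On average the two forming and breaking bonds stand at 42% of their change in bond order. The blind forecast that the transition state would be early does not hold: the transition state is central.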